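`C[CH:7]=[N+:2]=[CH-:3].N[CH:4]=O`

Student: What does it do to the barrier when the group on C4 is changed from amino to methyl?

Tutor: Start with the drawn structures. Both reactions use the same three-atom partner, `C[CH:7]=[N+:2]=[CH-:3]`, in which C3 carries the formal negative charge, N2 the positive one, and C7 bears a methyl group. The other partner is `N[CH:4]=O` in the amino member and `C[CH:4]=O` in the methyl member. The varied group sits directly on C4, an atom that takes part in two of the changes. C4-H4 breaks, C3-H4 forms, and C7-C4 forms, and the reacting atoms make a ring of five atoms at the transition state. The whole change for the amino member is `C[CH:7]=[N+:2]=[CH-:3].N[CH:4]=O>>C[CH:7]([N:2]=[CH2:3])[C:4](N)=O`.

From the structures alone, the forecaster reasoned that the amino lone pair would spread into the carbonyl group. It thought this would help C4 to bond to C7, but it also thought the same spreading would tighten the grip on H4. The forecaster assumed that stretching C4-H4 would be the main cost on the way up. It therefore expected the methyl member to have the lower barrier, and it expected the two effects to cancel in part.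

For the energies, the level is ωB97M-V/def2-TZVP//B3LYP-D3(BJ)/def2-SVP in the gas phase and the energies are given in electronic energy, unless something else is named; a barrier is counted from the complex of the two partners. On the question of which member, the blind forecast that the methyl member would have the lower barrier holds: the barrier in electronic energy above the complex of the two partners at ωB97M-V/def2-TZVP//B3LYP-D3(BJ)/def2-SVP in the gas phase for the amino member, 30.7 kcal/mol, is higher than that for the methyl member, 27.5 kcal/mol. The blind forecast of 2.0 kcal/mol for the gap by which the methyl member would lie below the other, both barriers taken in electronic energy above the complex of the two partners at ωB97M-V/def2-TZVP//B3LYP-D3(BJ)/def2-SVP in the gas phase, came out 1.2 kcal/mol too small, which counts as a hit. From one member to the other, the barrier in electronic energy above the complex of the two partners at ωB97M-V/def2-TZVP//B3LYP-D3(BJ)/def2-SVP in the gas phase of the amino member lies 3.2 kcal/mol above that of the methyl member.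

Now the transition states, one bond at a time; by bond order is meant the Wiberg bond order in the IAO basis, at B3LYP-D3(BJ)/def2-SVP. The group stands on C4. The bond to ask about at once is C4-H4, where the share of its change in bond order that C4-H4 has made at the transition state of the amino member, 38%, is larger than that at the transition state of the methyl member, 30%. The hydrogen is on its way to C3, and there the share of its change in bond order that C3-H4 has made at the transition state of the methyl member, 31%, is smaller than that at the transition state of the amino member, 40%. Within the methyl member, at the transition state of the methyl member, C3-H4 and C4-H4 are about equally far along. For the new carbon-carbon bond, the share of its change in bond order that C7-C4 has made at the transition state of the amino member, 33%, is smaller than that at the transition state of the methyl member, 39%. As to where the saddle point lies on the path, the transition state is early in both members. Averaged over the bonds, the two members are about the same in the mean share of their change in bond order that the three forming and breaking bonds have made and the synchronicity, all at the transition state. At the end of the step, the reaction energy in electronic energy between the minima at the two ends of the path at ωB97M-V/def2-TZVP//B3LYP-D3(BJ)/def2-SVP in the gas phase for the methyl member, -47.5 kcal/mol, is lower than that for the amino member, -45.6 kcal/mol. At the level of the geometries the amino member has a 29.1 kcal/mol barrier in electronic energy above the complex of the two partners at B3LYP-D3(BJ)/def2-SVP in the gas phase for the amino member. The methyl member has a 24.2 kcal/mol barrier in electronic energy above the complex of the two partners at B3LYP-D3(BJ)/def2-SVP in the gas phase for the methyl member.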